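I start with the drawing. Here is the step: `CC(=O)/[CH:8]=[N+:3](/C)[O-:6].FC(F)C[C:4]#[CH:9]>>CC(=O)[C@@H:8]1[N:3](C)[O:6][CH:9]=[C:4]1CC(F)F`.

C8 carries one hydrogen and an acetyl group. N3 is joined to C8 by a double bond, carries a methyl group and bears the formal positive charge. O6 is bonded to N3 and bears the formal negative charge. On the other molecule, C4 and C9 are the two ends of a triple bond. C9 is the terminal carbon and has one hydrogen. C4 carries a methylene group, and that methylene is bonded to a carbon with two fluorines. The carbonyl of the acetyl group stays as it is on both sides of the arrow.

The step drawn here, read from left to right, is a 1,3-dipolar cycloaddition of a nitrone to an alkyne.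

Now I count the changes. Two bonds form: C8-C4 and O6-C9. In the product, C8, N3, O6, C9 and C4 make a ring of five atoms. C8-N3 drops to a single bond. C4-C9 is drawn triple on the left and double on the right.

In the calculation, the reacting atoms at the transition state form a ring of five atoms. That saddle point is s-trans: the non-reacting carbonyl group on C8 has its oxygen on the side of its bond to C8 away from the double bond C8-N3.

The connectivity is settled, and the energy is open. How high is this saddle point? Is there one number for it? What does each method give on the same structures?

I fix my convention now. Unless something else is named, barriers are counted from the separated molecules and given in electronic energy, in the gas phase, at ωB97M-V/def2-TZVP//B3LYP-D3(BJ)/def2-SVP.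

The calculation finds a barrier of 11.0 kcal/mol above the separated molecules, in electronic energy at ωB97M-V/def2-TZVP//B3LYP-D3(BJ)/def2-SVP in the gas phase.

Next I keep the geometries and swap the method for the energy. One set of structures, the saddle point and the minima on both sides as optimised at B3LYP-D3(BJ)/def2-SVP, gives a barrier in electronic energy above the separated molecules in the gas phase of 6.1 kcal/mol at B3LYP-D3(BJ)/def2-SVP, 12.1 kcal/mol at B3LYP-D3(BJ)/def2-TZVP, 10.1 kcal/mol at M06-2X/6-311+G(d,p), 12.2 kcal/mol at ωB97X-D/6-311+G(d,p) and 11.0 kcal/mol at ωB97M-V/def2-TZVP.

I go through them one at a time, with the geometry's own level as my yardstick. Going along the row, with B3LYP-D3(BJ)/def2-SVP as the reference, B3LYP-D3(BJ)/def2-TZVP//B3LYP-D3(BJ)/def2-SVP gives a barrier, counted from the separated molecules, that is 6.0 kcal/mol higher, in electronic energy in the gas phase. Next along, with B3LYP-D3(BJ)/def2-SVP as the reference, M06-2X/6-311+G(d,p)//B3LYP-D3(BJ)/def2-SVP gives a barrier, counted from the separated molecules, that is 4.0 kcal/mol higher, in electronic energy in the gas phase. And then, with B3LYP-D3(BJ)/def2-SVP as the reference, ωB97X-D/6-311+G(d,p)//B3LYP-D3(BJ)/def2-SVP gives a barrier, counted from the separated molecules, that is 6.1 kcal/mol higher, in electronic energy in the gas phase.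

Now the other end of the path. Where does the step lead?

The step has a reaction energy of -37.7 kcal/mol between the minima at the two ends of the path, in electronic energy at B3LYP-D3(BJ)/def2-SVP in the gas phase.

It also has a reaction energy of -42.3 kcal/mol between the minima at the two ends of the path, in electronic energy at ωB97M-V/def2-TZVP//B3LYP-D3(BJ)/def2-SVP in the gas phase.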